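Bonds to make and break, read off the labels in `C/[CH:2]=[CH:6]/[CH:3]=[CH2:4].CC[C:1]#[C:7]C(=O)C(F)(F)F>>CC[C:1]1=[C:7](C(=O)C(F)(F)F)[C@@H:2](C)[CH:6]=[CH:3][CH2:4]1`: C4-C1 and C2-C7 are new on the product side, and no pair of atoms bonded on the reactant side comes apart.

As drawn, from left to right, this step is a Diels-Alder reaction with an alkyne as the dienophile. Turning an acyl group about its bond to the alkyne carbon can give more than one saddle point, and only one of them is given here, so its barrier is not shown to be the lowest; a check of eight reactions of amide, aldehyde, trifluoromethyl ketone and diester alkynes (b3lyp-d3bj with def2-svp, up to five starts each) found two to four, the two lowest about the same in height on six, close on two.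

Reactant side, molecule by molecule. `[CH2:4]=[CH:3]/[CH:6]=[CH:2]/C` is the diene, an open chain of five carbons: C4 is its methylene end, joined by a double bond to C3; C3 is joined by a single bond to C6; C6 is joined by a double bond to C2; and C2 carries the methyl group that ends the chain. The C2-C6 double bond is drawn trans. `CC[C:1]#[C:7]C(=O)C(F)(F)F` is the alkyne, a trifluoromethyl ketone: C1 and C7 share the triple bond, C1 carries an ethyl group, and C7 carries the carbonyl carbon of the ketone, which in turn holds the oxygen and the trifluoromethyl group.

Product side: one molecule, `CC[C:1]1=[C:7](C(=O)C(F)(F)F)[C@@H:2](C)[CH:6]=[CH:3][CH2:4]1`, with a six-membered carbon ring running C1, C7, C2, C6, C3, C4 and back to C1. C4-C3 drops to a single bond, C6-C2 drops to a single bond, C1-C7 drops to a double bond, and C3-C6 rises to a double bond. C4 is now a ring methylene between C3 and C1. The ethyl group stands on the ring alkene carbon C1, and the ketone stands on its partner C7, next to C2. C2 is a stereocentre, drawn with one defined configuration: its four different neighbours are hydrogen, the methyl group, C7 and C6.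

All energies are electronic energies in the gas phase; by reaction energy is meant the difference between the separate, relaxed molecules of the two sides; the geometries come from B3LYP-D3(BJ)/def2-SVP and stay the same at both levels. At M06-2X/def2-TZVP this step's reaction energy is -57.7 kcal/mol; at ωB97M-V/def2-TZVP it is -60.9 kcal/mol; that is a shift of -3.2 kcal/mol. In this class, with 393 steps counted, the median shift is -3.6 kcal/mol and eight of ten fall between -4.7 kcal/mol and -2.4 kcal/mol; this step, one of those counted, lies inside that span. Given a further step of the class, the estimate of the reaction energy at ωB97M-V/def2-TZVP is the value at M06-2X/def2-TZVP less 3.6 kcal/mol, allowing 1.2 kcal/mol, that span's farthest reach from its median; the margin tells how well the one level can stand in for the other in this class, not how accurate either is. On this step: -57.7 kcal/mol less 3.6 kcal/mol gives -61.3 kcal/mol; the value computed at ωB97M-V/def2-TZVP is -60.9 kcal/mol; the difference, 0.4 kcal/mol, is inside the margin; without the median shift the two values lie 3.2 kcal/mol apart.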